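In `C/[CH:5]=[C:7](/C)[C:1](=O)[CH2:9]C>>C[CH:5]([C:7](C)=[C:1]=O)[CH2:9]C`, the bond to be made is C9-C5 and the bond to be broken is C9-C1. A class means here the same pattern of bonds that form, break or change their order, between the same elements; its members are steps of two public data sets, computed anew.

The reactant is an open-chain enone, an ethyl ketone whose carbonyl carbon C1 carries three partners: the oxygen, the methylene carbon C9 of the ethyl group, and the alkene carbon C7. C7 carries a methyl group and is double-bonded to C5, and C5 carries one hydrogen and a methyl group. C9 carries two hydrogens and the methyl group that ends the ethyl chain. All four reacting atoms are carbon, and the step is an isomerisation: the same atoms stand on both sides of the arrow.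

The ethyl group is the unit that changes its site. C9 is lost from C1 as C9-C1 breaks, and it is attached to C5 through the new bond C9-C5, with its two hydrogens and its methyl group still in place. In the same step, C1-C7 rises to a double bond and C7-C5 drops to a single bond. The carbon-oxygen double bond is drawn double on both sides, and no hydrogen changes its atom. At the saddle point, the reacting atoms C1, C7, C5 and C9 form a ring of four atoms.

What is new in the product `C[CH2:9][CH:5](C)[C:7](C)=[C:1]=O` is the ketene unit of C7, C1 and the oxygen, and at C5 a carbon with four different substituents: hydrogen, methyl, the ethyl group and C7, drawn with no configuration.

The geometries come from B3LYP-D3(BJ)/def2-SVP; the barriers, electronic energies in the gas phase, count from the minimum at the reactant end of the path. This step's barrier reads 90.5 kcal/mol at M06-2X/def2-TZVP and 89.4 kcal/mol at ωB97M-V/def2-TZVP, a move by -1.1 kcal/mol. Over 808 steps of the class, computed alike, that change has a median of +0.4 kcal/mol; its middle eight tenths run from -1.1 kcal/mol to +2.2 kcal/mol: this step lies at the lower edge of that span. Between M06-2X/def2-TZVP and ωB97M-V/def2-TZVP the class's median move is small, +0.4 kcal/mol: on a next step of this class computed alike it is the allowance that counts: 1.8 kcal/mol around the barrier at M06-2X/def2-TZVP with the median added, as in eight of ten or more of these steps. For this step the sum is 90.9 kcal/mol and the barrier at ωB97M-V/def2-TZVP 89.4 kcal/mol: 1.5 kcal/mol apart, within the allowance; without the median added the miss is 1.1 kcal/mol; this step is one of the 808 steps counted.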